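Frontier orbital energies open the discussion of the step `C[N+:3](=[CH2:1])[N-:6]C(=O)c1ccccc1.CO[C:8]#[CH:9]>>CO[C:8]1=[CH:9][CH2:1][N:3](C)[N:6]1C(=O)c1ccccc1`, in which partner A is `[CH2:1]=[N+:3](C)[N-:6]C(=O)c1ccccc1`, which bears C1, N3 and N6, and partner B is `[CH:9]#[C:8]OC`, which bears C8 and C9. For the first of these molecules the calculation places the HOMO of partner A at -6.1 eV at B3LYP-D3(BJ)/def2-SVP and the LUMO of partner A at -1.9 eV at B3LYP-D3(BJ)/def2-SVP. The second molecule has the HOMO of partner B at -6.6 eV at B3LYP-D3(BJ)/def2-SVP and the LUMO of partner B at 1.3 eV at B3LYP-D3(BJ)/def2-SVP. Which pairing of occupied and empty orbitals is the closer one? The gap from the HOMO of partner A to the LUMO of partner B at B3LYP-D3(BJ)/def2-SVP, 7.5 eV, is larger than the gap from the HOMO of partner B to the LUMO of partner A at B3LYP-D3(BJ)/def2-SVP, 4.7 eV.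

The step drawn here, read from left to right, is a 1,3-dipolar cycloaddition of an azomethine imine to an alkyne.

The drawn structures define what has to change. In partner A, N3 bears a formal positive charge, a methyl group and a double bond to the methylene carbon C1. N3 is also joined to N6, which bears a formal negative charge and a benzoyl group. In partner B, C8 bears the methoxy group, C9 bears a hydrogen, and a triple bond joins the two carbons. The product is a five-membered ring. The new bonds are C1-C9 and N6-C8, so N6 ends up on the carbon that carries the methoxy group. C1-N3 drops to a single bond, and the link between C8 and C9 is drawn as a double bond in the ring. Two questions stay open. Do the two new bonds grow at one pace, or does one run ahead of the other? And which partner gives up electrons on the way to the saddle point?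

A note on convention is needed here: the bond orders are of Wiberg's kind, in the IAO basis and the charges are IAO charges, at B3LYP-D3(BJ)/def2-SVP. The optimised saddle point, with a single imaginary frequency of 328i cm-1, has 2.11 Å for C1-C9 and 2.64 Å for N6-C8 at the transition state. The corresponding figures are C1-C9 with a bond order of 0.36 and N6-C8 with a bond order of 0.14. C1-C9 stands at 34% of its change in bond order, and N6-C8 stands at 13% of its change in bond order. Along the path N6-C8 lags behind C1-C9. The imaginary mode carries the same contrast: C1-C9 makes up 84% of the stretching of the two forming bonds in the imaginary mode. The bonds already present in the partners appear as C1-N3 with a bond order of 1.43 at the transition state and C9-C8 with a bond order of 2.40. Where does this structure lie between the two ends? The saddle point is early, and the path runs in one stage. As for the flow of electrons, partner B has given up 0.12 e of charge at the transition state, and partner A has taken up 0.12 e of charge at the transition state.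

Energies come next, and one convention covers them. Unless the sentence names something else, read every energy as free energy (low modes after Grimme, 1 M) at M06-2X/def2-TZVP on geometries from B3LYP-D3(BJ)/def2-SVP in the gas phase and every barrier as measured from the complex of the two partners. What does it cost to bend each partner into its shape at the saddle point? The electronic distortion energy of partner A at B3LYP-D3(BJ)/def2-SVP in the gas phase, 13.6 kcal/mol, is larger than that of partner B, 8.1 kcal/mol. The 13.6 kcal/mol of electronic energy to distort partner A, the 8.1 kcal/mol of electronic energy to distort partner B and the electronic interaction energy of -18.3 kcal/mol between them add up to the barrier of 3.4 kcal/mol in electronic energy above the separated molecules at B3LYP-D3(BJ)/def2-SVP in the gas phase. How does a polar continuum medium alter that climb? At B3LYP-D3(BJ)/def2-SVP, in electronic energy, the SMD (solvation model based on density) continuum model of acetonitrile in place of the gas phase raises the barrier, counted from the separated molecules, by 1.6 kcal/mol. How high is the barrier in free energy? The calculation gives a barrier of 13.2 kcal/mol above the complex of the two partners, in free energy (low modes after Grimme, 1 M) at M06-2X/def2-TZVP//B3LYP-D3(BJ)/def2-SVP in the gas phase. Where does the step end? It ends with a reaction energy that comes to -52.4 kcal/mol between the minima at the two ends of the path, in free energy (low modes after Grimme, 1 M) at M06-2X/def2-TZVP//B3LYP-D3(BJ)/def2-SVP in the gas phase.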